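`CC(=O)C[N+:9]([B-:1](F)(F)[CH2:7][CH:5]=[CH2:3])=[CH2:8]>>CC(=O)C[N:9]([B:1](F)F)[CH2:8][CH2:3][CH:5]=[CH2:7]`

`Fc1cccc(C[N+:9]([B-:1](F)(F)[CH2:7][CH:5]=[CH2:3])=[CH2:8])c1>>Fc1cccc(C[N:9]([B:1](F)F)[CH2:8][CH2:3][CH:5]=[CH2:7])c1`

Taken from left to right as drawn, each of the two reactions is a transfer of the allyl group from boron to the imine carbon within the adduct of an allylborane with an imine, over a ring of six, giving an aminoborane.

Both members have the same reacting part on the left-hand side. Boron B1 is bonded to nitrogen N9 and carries an allyl chain, with C7 on boron, then C5, then C3 as the terminal carbon of the C3-C5 double bond. N9 holds a double bond to the methylene carbon C8. As drawn, N9 has a formal plus charge and B1 a formal minus charge.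

The right-hand side of both is a neutral aminoborane, with no formal charges. N9 now carries a butenyl chain that runs from C8 through C3 and C5 to C7, and C7 is the terminal carbon of its double bond.

The new bond is C3-C8, between the alkene end of the allyl chain and the imine carbon. The bond that is gone is C7-B1, which held the allyl chain on boron. C5-C7 rises to a double bond, C3-C5 drops to a single bond, and N9-C8 drops to a single bond.

The one changed group sits outside these atoms. N9 also bears a methylene carbon that takes no part in the bond changes. In the acetyl member that methylene carries the acetyl group, and in the 3-fluorophenyl member it carries the 3-fluorophenyl group. On both sides of each reaction, the group stands one carbon removed from N9.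

The same structures, optimised at B3LYP-D3(BJ)/def2-SVP, are used for both kinds of energy, and the harmonic frequencies come from that level; a reaction energy is, for both members, the difference between the reactant and the product, each at its lowest located minimum, left-hand side subtracted from right-hand side; what is compared throughout is the reaction energy at B3LYP-D3(BJ)/def2-SVP in the gas phase; which member has the lower, that is the more negative, reaction energy is said only for differences above 1.0 kcal/mol; in the free energies the temperature is 298.15 K and each molecule is an ideal gas at 1 atm.

The acetyl member has a reaction energy of -24.4 kcal/mol in electronic energy, the 3-fluorophenyl member one of -24.6 kcal/mol; with a difference of 0.2 kcal/mol no lower member is named.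

In free energy the acetyl member shows a reaction energy of -23.1 kcal/mol, the 3-fluorophenyl member one of -24.4 kcal/mol; the difference comes to 1.3 kcal/mol, and the lower value belongs to the 3-fluorophenyl member.

The difference, the 3-fluorophenyl member's reaction energy less the acetyl member's, is what a formal exchange would cost or give: the 3-fluorophenyl member's reaction forwards together with the acetyl member's backwards.

From electronic energy to free energy, +1.3 kcal/mol is the shift of the acetyl member's reaction energy and +0.2 kcal/mol that of the 3-fluorophenyl member's: the difference goes from -0.2 kcal/mol to -1.3 kcal/mol, a change of 1.1 kcal/mol.

In this class, where 182 pairs of 134 reactions are counted, 0.5 kcal/mol is the median size of a difference's change, 1.7 kcal/mol that of a reaction energy's shift; in eight pairs out of ten the change is 0.9 kcal/mol or less; a lower member is named in electronic energy in 102 pairs; in free energy that member stays lower in 87, gives way in none, and the call is too close in 15; this pair was itself counted for the class.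

If a further pair from the class is to be judged, the difference in electronic energy is kept as the estimate in free energy, with 0.9 kcal/mol either way covering eight cases out of ten; of the 102 ranked pairs the ranking survives in 87; for a single reaction energy the median shift is 1.7 kcal/mol: at least twice a difference's 0.5 kcal/mol; the accuracy of the harmonic treatment is not what these counts test.

The rule, applied to this pair, misses by 1.1 kcal/mol, outside the 0.9 kcal/mol allowed; no ranking can be given in electronic energy; in free energy the 3-fluorophenyl member is the lower.

How often such an estimate holds was counted on some computed cases of the class; for further cases it may hold less often.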